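Given `C[CH3:3].[H]/N=[CH:7]\[NH:9]N(C)C>>CN(C)[NH2:9].[H]/N=[CH:7]\[CH2:3]C`, what barrier goes with C3-C7 and N9-H3 forming and C3-H3 and C7-N9 breaking, and where does that barrier stand in the class of this step?

The class of this step gathers steps that start from two molecules, drawn from a public data set and recomputed alike, in each of which, as here, a carbon-carbon bond forms, a hydrogen-nitrogen bond forms, a carbon-hydrogen bond breaks and a carbon-nitrogen bond breaks. The sorting looks at the changing bonds and at which of them share an atom, at nothing beyond in the molecules; the members hold up to 10 non-hydrogen atoms.

The first molecule is ethane. Its two carbons are alike, and the label C3 marks the one that reacts, a methyl carbon bearing H3, two further hydrogens and the other methyl group. The partner is an open chain: an unlabelled imine nitrogen with one hydrogen is double-bonded to C7, C7 bears one hydrogen and a single bond to N9, and N9 bears one hydrogen and a single bond to a further nitrogen, which carries two methyl groups. Both molecules are neutral as drawn, and neither holds a ring. At the saddle point C3, H3, N9 and C7 form a ring of four atoms. The new imine carries an ethyl group on C7, and the new hydrazine has two hydrogens on N9 and both methyl groups on its other nitrogen.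

Gas phase, electronic energies, barriers from the separated molecules; the geometries come from B3LYP-D3(BJ)/def2-SVP. This step's barrier is 91.6 kcal/mol at B3LYP/def2-SVP and 85.6 kcal/mol at B3LYP-D3(BJ)/def2-SVP: it moves by -6.0 kcal/mol. Its class, 130 steps computed alike, has a median of -6.1 kcal/mol for that change, with eight of ten from -7.7 kcal/mol to -4.8 kcal/mol: this step lies inside that span. For a next step of this class computed alike, add the class's median to its barrier at B3LYP/def2-SVP and allow 1.6 kcal/mol either way for the barrier at B3LYP-D3(BJ)/def2-SVP: the sum lay that near in eight of ten or more of the steps counted. Taken as it is, this step's barrier at B3LYP/def2-SVP misses the one at B3LYP-D3(BJ)/def2-SVP by 6.0 kcal/mol; with the median added it reads 85.5 kcal/mol and misses by 0.1 kcal/mol: within the allowance. The 130 steps counted include this step.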